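The forecaster thought the ring with two carbonyl groups should be a strongly electron-poor partner, with the bromine adding further withdrawal. Keep that thought in mind and look at the pair with me. As drawn, from left to right, this step is a Diels-Alder reaction. Here are the two molecules: partner A is `[CH2:3]=[CH:2][C:1](=[CH2:9])C(F)(F)F`, which bears C1, C2, C3 and C9, and partner B is `O=C1C=CC(=O)[C:6](Br)=[CH:4]1`, which bears C4 and C6.

What can you read straight off the drawing? Walk along the chain through C9, C1, C2 and C3. C1 bears the trifluoromethyl group, and C9 and C3 are the two ends. In partner B, C6 bears the bromine, C4 bears a hydrogen, and a double bond joins the two. Compare the product and you see that C3-C6 and C9-C4 form, so a new six-membered ring closes. Inside that ring C2-C1 rises to a double bond, while C3-C2, C1-C9 and C6-C4 each drops to a single bond.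

What about the chain as a partner? The forecaster reasoned that the trifluoromethyl group would drain electron density from partner A and weaken its nucleophilicity. It judged the pairing to be less complementary than one with an electron-rich diene. And the barrier? The forecaster concluded that it should lie somewhat above the values of strongly polarized pairings.

How would the two new bonds compare? The forecaster reasoned that C6 would be the more substituted end, encumbered by its bromine. C9 was thought to bear most of the partial charge from partner A. The forecaster expected C9-C4 to be the short bond and C3-C6 the long one. What would that make of the transition state? The forecaster concluded that the overall progress should be intermediate and that the transition state should be central.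

Now open the calculation. Energies are given in electronic energy at ωB97M-V/def2-TZVP//B3LYP-D3(BJ)/def2-SVP in the gas phase, unless something else is named, and a barrier is counted from the separated molecules. The transition state computed for this step is the exo one. How high is the climb? With the saddle point and the minima on both sides kept as optimised at B3LYP-D3(BJ)/def2-SVP, the barrier in electronic energy above the separated molecules in the gas phase comes to 9.9 kcal/mol at B3LYP-D3(BJ)/def2-SVP, 13.9 kcal/mol at B3LYP-D3(BJ)/def2-TZVP, 16.7 kcal/mol at M06-2X/def2-TZVP, 8.0 kcal/mol at PBE0-D3(BJ)/def2-SVP and 16.6 kcal/mol at ωB97M-V/def2-TZVP. The blind forecast of 17.0 kcal/mol for the barrier in electronic energy above the separated molecules at ωB97M-V/def2-TZVP//B3LYP-D3(BJ)/def2-SVP in the gas phase lies 0.4 kcal/mol over the calculated value and counts as a hit.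

Does the surrounding medium move that climb? Going from the gas phase to the SMD (solvation model based on density) continuum model of toluene at B3LYP-D3(BJ)/def2-SVP, in electronic energy, moves the barrier, counted from the separated molecules, by 0.3 kcal/mol, which counts as about the same. Next, going from the gas phase to the SMD (solvation model based on density) continuum model of acetonitrile at B3LYP-D3(BJ)/def2-SVP, in electronic energy, lowers the barrier, counted from the separated molecules, by 1.3 kcal/mol. And what waits on the far side of the saddle point? From the two molecules to the product, the calculation gives a -49.0 kcal/mol reaction energy in electronic energy between the separate, relaxed molecules of the two sides at ωB97M-V/def2-TZVP//B3LYP-D3(BJ)/def2-SVP in the gas phase.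

Turn now to the frontier orbitals. Partner A has the HOMO of partner A at -7.2 eV at B3LYP-D3(BJ)/def2-SVP, together with the LUMO of partner A at -1.6 eV at B3LYP-D3(BJ)/def2-SVP. Partner B has the HOMO of partner B at -7.7 eV at B3LYP-D3(BJ)/def2-SVP, together with the LUMO of partner B at -3.9 eV at B3LYP-D3(BJ)/def2-SVP. Which pairing lies closer? The gap from the HOMO of partner B to the LUMO of partner A at B3LYP-D3(BJ)/def2-SVP, 6.2 eV, is larger than the gap from the HOMO of partner A to the LUMO of partner B at B3LYP-D3(BJ)/def2-SVP, 3.3 eV.

Now the geometry, and you can take the new bonds one at a time. Start with the bond at C4. The optimised structures have C9-C4 measuring 1.55 Å at the product end of the path and C9-C4 measuring 2.14 Å at the transition state. The forecast of 2.15 Å for C9-C4 is 0.01 Å longer than the calculated value and counts as a hit. What about the bond at the bromine-bearing carbon? Here the path gives C3-C6 measuring 1.52 Å at the product end of the path and C3-C6 measuring 2.38 Å at the transition state. The forecast of 2.50 Å for C3-C6 is 0.12 Å longer than the calculated value and counts as a hit.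

Lengths are one yardstick, and electrons are another. For those, the bond orders are of Wiberg's kind, in the IAO basis and the charges are IAO charges, at B3LYP-D3(BJ)/def2-SVP. At the saddle point you find C3-C6 with a bond order of 0.29 at the transition state and C9-C4 with a bond order of 0.41. Along the chain you can read C2-C1 with a bond order of 1.35, C3-C2 with a bond order of 1.52 and C1-C9 with a bond order of 1.43. In partner B the computed structure has C6-C4 with a bond order of 1.40. Where has the charge gone? Partner A has given up 0.14 e of charge at the transition state, and partner B has taken up 0.14 e of charge at the transition state.

So how far along the path are you at this point? C3-C6 has covered 29% of the way to its product bond order at the transition state, and C9-C4 has covered 42% of the way to its product bond order. The two forming bonds have made 35% of their change in bond order on average. The blind forecast that the transition state would be central does not hold: the saddle point is early.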